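`C[C:2]1=[C:1](C(F)(F)F)[C@H:10]2[C:5](C(F)(F)F)=[CH:6][C@@H:9]1[C:8](=O)[O:7]2`

C9-C8 and C10-O7 have to break; between atoms that start apart, no bond has to be made. Trust the drawing only as far as it can be read: `C[C:2]1=[C:1](C(F)(F)F)[C@H:10]2[C:5](C(F)(F)F)=[CH:6][C@@H:9]1[C:8](=O)[O:7]2>>O=[C:8]=[O:7].C[c:2]1[cH:9][cH:6][c:5](C(F)(F)F)[cH:10][c:1]1C(F)(F)F`. The step drawn here, read from left to right, is a retro-Diels-Alder loss of carbon dioxide from the bicyclic adduct of a 2-pyrone and an alkyne. Read the labels rather than the name. C8 carries the carbonyl oxygen and is bonded to O7, and those two atoms bridge C9 and C10. C9 has four neighbours: C2, C6, C8 and a hydrogen. C10 has C1, C5, O7 and a hydrogen. Each of the two must give up one neighbour and keep its hydrogen. The trifluoromethyl groups stand on C1 and C5, the methyl group on C2. C1 and C2 share one double bond, C5 and C6 the other. Count the ring through C1, C2, C9, C6, C5 and C10: six atoms, all carbon. Another six-membered ring runs through C9, C8, O7, C10, C1 and C2. C8, O7 and the carbonyl oxygen make up `O=C=O`, and everything else makes up `Cc1ccc(C(F)(F)F)cc1C(F)(F)F`.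

Numbers need their terms stated: barriers are counted from the minimum at the reactant end of the path; unless something else is named they are given in electronic energy, in the gas phase, at B3LYP-D3(BJ)/def2-SVP. Likewise, charges are IAO charges and bond orders are Wiberg bond orders in the IAO basis. How long are C9-C8 and C10-O7 at a point close to the reactant end? At 3% of the stretch of the path in which the bonds change the electronic energy at B3LYP-D3(BJ)/def2-SVP in the gas phase is 5.2 kcal/mol above the minimum at the reactant end of the path, with C9-C8 at 1.58 Å (bond order 0.86), C10-O7 at 1.57 Å (0.83). C9-C8 and C10-O7 are the two to keep watching. The path has a single stage.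

How high is the top of the path that takes C8 and O7 away from C9 and C10? The calculation gives a barrier in electronic energy above the minimum at the reactant end of the path at B3LYP-D3(BJ)/def2-SVP in the gas phase that comes to 15.9 kcal/mol. A sceptic wants a second opinion, and it comes as a barrier in electronic energy above the minimum at the reactant end of the path at ωB97M-V/def2-TZVP//B3LYP-D3(BJ)/def2-SVP in the gas phase that comes to 20.1 kcal/mol. Where along the stretch does that top lie? The transition state lies at 36% of the stretch of the path in which the bonds change. How long are C9-C8 and C10-O7 at that top? At 36% of the stretch of the path in which the bonds change the electronic energy at B3LYP-D3(BJ)/def2-SVP in the gas phase is 15.9 kcal/mol above the minimum at the reactant end of the path, with C9-C8 at 1.78 Å (bond order 0.62), C10-O7 at 1.90 Å (0.46). How far have the bond changes come there? Judged by how far the bond changes have come at the transition state, 40% on average (under 40% early, over 60% late), the transition state is central; the per cent of the stretch says where it lies on the way, which is another measure.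

What remains of C9-C8 and C10-O7 on the other side of the top? At 75% of the stretch of the path in which the bonds change the electronic energy at B3LYP-D3(BJ)/def2-SVP in the gas phase is 5.3 kcal/mol below the minimum at the reactant end of the path, with C9-C8 at 2.16 Å (bond order 0.18), C10-O7 at 2.20 Å (0.08). The point at 75% of that stretch is not the path's end: its energy stands 46.3 kcal/mol above the minimum at the product end of the path. The step carries a reaction energy of -51.6 kcal/mol in electronic energy between the minima at the two ends of the path at B3LYP-D3(BJ)/def2-SVP in the gas phase.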